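`C[C@:3]1([CH:6]=O)[CH:7]=[CH:9][CH:1]=[C:2]1c1ccc(C(F)(F)F)cc1>>C[C:3]1=[C:2](c2ccc(C(F)(F)F)cc2)[CH:1]=[CH:9][C@@H:7]1[CH:6]=O`

`C[C@@:3]1([CH:6]=O)[CH:7]=[CH:9][CH:1]=[C:2]1Cl>>C[C:3]1=[C:2](Cl)[CH:1]=[CH:9][C@H:7]1[CH:6]=O`

Taken from left to right as drawn, the one reaction is a [1,5]-sigmatropic shift of an acyl group around a cyclopentadiene ring and so is the other.

The single change between the two structures sits on C2: the 4-(trifluoromethyl)phenyl member carries a 4-(trifluoromethyl)phenyl group there, and the chloro member carries a chlorine atom. The chlorine is bonded directly to C2. In the 4-(trifluoromethyl)phenyl member, a carbon of a benzene ring is bonded to C2, and the trifluoromethyl group stands on the position of that benzene ring opposite this carbon.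

On the left-hand side of each reaction stands a five-membered carbon ring with C3 as its one saturated ring atom, and C3 carries a methyl group and a formyl group whose carbon is C6. On the right-hand side stands an isomer in which C7 is the saturated ring atom, with one hydrogen and the formyl group on it.

Between the two sides, C6-C7 forms and C6-C3 breaks. In the ring, C3-C2 rises to a double bond, C9-C1 rises to a double bond, C7-C9 drops to a single bond, and C1-C2 drops to a single bond.

On both sides, then, the changed group sits on C2, an atom with ring bonds that change. C2 is next to C3, one end of the bond that breaks. It lies two ring bonds from C7, one end of the bond that forms, by way of C3.

Either member's reaction energy is a difference between the reactant and the product, each at its lowest located minimum: right-hand side less left-hand side; structures are not part of the comparison: reactants and products are those of B3LYP-D3(BJ)/def2-SVP, and so are the harmonic frequencies; neither the level nor the medium changes: each number is a reaction energy at B3LYP-D3(BJ)/def2-SVP in the gas phase; a difference of 1.0 kcal/mol or less is too close to call; above that, the lower reaction energy is the more negative or less positive one; free energy is meant at 298.15 K, with each molecule as an ideal gas at 1 atm.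

The 4-(trifluoromethyl)phenyl member's reaction energy in electronic energy amounts to 1.2 kcal/mol, the chloro member's to -1.4 kcal/mol: a difference of 2.6 kcal/mol, and the chloro member lies lower.

The 4-(trifluoromethyl)phenyl member has a reaction energy of -0.5 kcal/mol in free energy, the chloro member one of -2.4 kcal/mol; the chloro member's reaction energy is the lower of the two, by 1.9 kcal/mol.

The difference, the chloro member's reaction energy less the 4-(trifluoromethyl)phenyl member's, is itself a reaction energy: that of a formal exchange, the chloro member's reaction run forwards and the 4-(trifluoromethyl)phenyl member's run backwards.

The shifts from electronic energy to free energy are -1.7 kcal/mol (the 4-(trifluoromethyl)phenyl member) and -1.0 kcal/mol (the chloro member); the difference was -2.6 kcal/mol and becomes -1.9 kcal/mol: a change of 0.7 kcal/mol.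

For this class the count runs over 126 pairs, which draw on 121 reactions: a pair's difference changes by a median of 0.4 kcal/mol, against 0.8 kcal/mol for a reaction energy alone, both as sizes; in eight pairs out of ten the change is 1.1 kcal/mol or less; ranking is possible in electronic energy for 60 pairs: in free energy the ranking comes out the same in 49, opposite in none, too close to call in 11; this pair is part of that count.

For a pair of the class that was not counted, the difference in electronic energy is kept as the estimate in free energy, with 1.1 kcal/mol either way covering eight cases out of ten; of the 60 ranked pairs the ranking survives in 49; for a single reaction energy the median shift is 0.8 kcal/mol, two times the difference's 0.4 kcal/mol or more; the counts compare one setting with the other and give no verdict on the harmonic treatment.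

Carried over unchanged, this pair's difference would be off by 0.7 kcal/mol, within the 1.1 kcal/mol allowed; the chloro member stays the lower member, in electronic energy and in free energy.

How often such an estimate holds was counted on some computed cases of the class; for further cases it may hold less often.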